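A: The bonds to settle in `c1ncc(Cl)c([C@H](Oc2ccc3c(c(n[nH]3)Nc3ccc([c:2]c3N(C[CH:4]=[CH2:6])C(=O)C=C)N3CCN(C)CC3)c2)C)c1Cl>>C(=O)(C=C)N1C[C@H:4]([c:2]2c(ccc(c21)Nc1n[nH]c2ccc(O[C@@H](c3c(Cl)cncc3Cl)C)cc21)N1CCN(CC1)C)[CH2:6]` are these: C4-C2 forms, nothing breaks, and C6-C4 falls to a single bond.

B: What carries the unpaired electron on each side?

A: In the reactant it is on C2, a ring carbon of the aryl group. In the product it is on C6, a methylene end, and C4 is a ring atom bearing that methylene.

B: And the neighbours of the reacting atoms?

A: One ring neighbour of C2 bears the methylpiperazine nitrogen, the other the amide nitrogen. That amide nitrogen carries the allyl group, joined through a methylene to C4, so C2 and C4 lie in one molecule and a ring closes. It also carries an acryloyl group, whose double bond appears unchanged in the drawn product.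

B: What class of step is this?

A: In kind, the step is a closure of a five-membered ring by an aryl radical at an allyl group.

B: How far apart are C4 and C2 in the transition structure, and what does C6-C4 look like there?

A: The calculation places C4-C2 at 2.31 Å in the transition structure, with C6-C4 at 1.35 Å at the saddle point.

B: And C6-C4 in the reactant and the product?

A: The optimised structures have C6-C4 measuring 1.33 Å at the reactant end and C6-C4 at 1.48 Å at the end of the path.

B: What about the new bond in the product?

A: The optimised product has C4-C2 measuring 1.53 Å in the path's last minimum.

B: How high is the barrier?

A: Now the energies: the measure is gas-phase free energy (low modes treated after Grimme, at 298 K and 1 atm), from the reactant-side minimum. A neural network potential named OrbMol v2 provided both geometries and energies. This step has a barrier of 2.9 kcal/mol. One initial conformer stands behind the barrier.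

B: Where does the step end?

A: The computation finds a -32.3 kcal/mol reaction energy, from one end of the path to the other. The potential imitates ωB97M-V with def2-TZVPD.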